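We begin at the reactant end of the path, with the reactant on the board: `COCC1(C)CC[C:1](=[O+:3][O-:9])CC1`. Let us read it slowly. We have a six-membered carbon ring. C1 is one of its carbons, and the ring carbon across from it carries a methyl group and a methoxymethyl group. From C1 we draw a double bond out of the ring to O3, which bears a formal positive charge. O3 is singly bonded to O9, which bears a formal negative charge. C1 has three neighbours here, and O9 has one.

The whole step, as drawn, reads `COCC1(C)CC[C:1](=[O+:3][O-:9])CC1>>COCC1(C)CC[C:1]2(CC1)[O:3][O:9]2`. As drawn, from left to right, this step is a closure of a carbonyl oxide to a dioxirane.

Now we compare the two sides atom by atom. The right side holds a three-membered ring of one carbon and two oxygens. Its atoms are C1, O3 and O9, and C1 is shared with the six-membered ring, which gives a spiro centre. C1 has four neighbours on the right, and O9 has two. The two oxygens are bonded to each other on both sides, and the right side carries no formal charge. One new bond appears: C1-O9 forms. C1-O3 drops to a single bond. The methyl and methoxymethyl groups are drawn alike on both sides, so our attention stays on the three ring atoms at C1.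

Two conventions go on the board at this stage. The level is B3LYP-D3(BJ)/def2-SVP in the gas phase, the energies are given in electronic energy and a barrier is counted from the minimum at the reactant end of the path, unless something else is named. By bond order is meant the Wiberg bond order in the IAO basis. The path has a single stage.

Where does the transition state lie? The transition state is reached at 7% of the stretch of the path in which the bonds change.

We look at C1 and O9 at that point. How far apart do they stand, and how strongly are they bonded? 7% into the stretch of the path in which the bonds change, the electronic energy at B3LYP-D3(BJ)/def2-SVP in the gas phase stands at 22.2 kcal/mol above the minimum at the reactant end of the path; C1-O9 is 1.99 Å long (bond order 0.38).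

How high is the barrier? The climb comes out as a barrier of 22.2 kcal/mol at B3LYP-D3(BJ)/def2-SVP in the gas phase, in electronic energy, above the minimum at the reactant end of the path. Beside it we set a barrier of 19.5 kcal/mol at ωB97M-V/def2-TZVP//B3LYP-D3(BJ)/def2-SVP in the gas phase, in electronic energy, above the minimum at the reactant end of the path.

Is this transition state early or late? Early or late is judged here by the bond order: the forming bond has come 12% of its way at the transition state (early under 40%, late over 60%), which makes it early; the place on the way, in per cent of the stretch, is a second measure.

We stay with the new bond between C1 and O9. Where along the stretch is it half changed? C1-O9 is half changed at 39% of the stretch of the path in which the bonds change.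

We turn once more to C1 and O9, at the close of the stretch. What length and bond order does C1-O9 reach there? 100% into the stretch of the path in which the bonds change, the electronic energy at B3LYP-D3(BJ)/def2-SVP in the gas phase stands at 9.0 kcal/mol below the minimum at the reactant end of the path; C1-O9 is 1.46 Å long (bond order 0.89). At 100% of that stretch the path is not yet at its end: the energy there lies 11.5 kcal/mol above the minimum at the product end of the path. The calculation gives a reaction energy of -20.5 kcal/mol at B3LYP-D3(BJ)/def2-SVP in the gas phase, in electronic energy, between the minima at the two ends of the path.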